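`CCC/[N:4]=[C:3](\C)[CH:7]=[C:8](C)[CH3:6]`

A: Both reactions move one hydrogen, H6, from the methyl carbon C6 to the nitrogen N4, along the chain C6, C8, C7, C3, N4. The propyl member is `CCC/[N:4]=[C:3](\C)[CH:7]=[C:8](C)[CH3:6]>>CCC[NH:4]/[C:3](C)=[CH:7]\[C:8](C)=[CH2:6]`, and the 4-chlorophenyl member is `C[C:8]([CH3:6])=[CH:7]/[C:3](C)=[N:4]/c1ccc(Cl)cc1>>C[C:8](=[CH2:6])/[CH:7]=[C:3](/C)[NH:4]c1ccc(Cl)cc1`.

B: Which bonds change as drawn?

A: H6-N4 forms and H6-C6 breaks. Along the chain, C6-C8 rises to a double bond, C8-C7 drops to a single bond, C7-C3 rises to a double bond, and C3-N4 drops to a single bond. All of this is common to both.

B: And the one change?

A: It is the group on N4: propyl in one member, 4-chlorophenyl in the other. So the change sits directly on an atom that gains a bond, while C6 stands at the far end of the chain.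

B: Then two questions. What happens to the barrier, and what happens at the transition state?

A: The barrier comes straight from the energies. Unless something else is named, barriers are counted from the reactant at its lowest located minimum and given in electronic energy, in the gas phase, at ωB97M-V/def2-TZVP//B3LYP-D3(BJ)/def2-SVP. In the calculation, from the propyl member to the 4-chlorophenyl member the barrier in electronic energy above the reactant at its lowest located minimum at ωB97M-V/def2-TZVP//B3LYP-D3(BJ)/def2-SVP in the gas phase goes up by 1.4 kcal/mol, from 27.6 kcal/mol to 29.0 kcal/mol.

B: The group stands on N4. Take H6-N4 and then H6-C6: how far has each come?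

A: Bond orders are Wiberg bond orders in the IAO basis, at B3LYP-D3(BJ)/def2-SVP. At the transition state of the propyl member, H6-C6 and H6-N4 are about equally far along. For the other member the answer reads alike in form: at the transition state of the 4-chlorophenyl member, H6-C6 and H6-N4 are about equally far along.

B: Where does the saddle point stand on the path?

A: The transition state is central in both members.

B: And the two members side by side, bond by bond?

A: The two members are about the same in the mean share of their change in bond order that the two forming and breaking bonds have made, the share of its change in bond order that H6-N4 has made, the share of its change in bond order that H6-C6 has made and the synchronicity, all at the transition state.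

B: Where does each step end?

A: As computed, the reaction energy in electronic energy between the reactant and the product, each at its lowest located minimum at ωB97M-V/def2-TZVP//B3LYP-D3(BJ)/def2-SVP in the gas phase for the 4-chlorophenyl member, 5.3 kcal/mol, is higher than that for the propyl member, 2.7 kcal/mol.

B: And the pair of barriers once more, with the energies from the geometry optimisation itself?

A: Here the calculation finds that the barrier in electronic energy above the reactant at its lowest located minimum at B3LYP-D3(BJ)/def2-SVP in the gas phase for the 4-chlorophenyl member, 24.9 kcal/mol, is higher than that for the propyl member, 23.6 kcal/mol.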